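How far has this step come at its saddle point, and does it stand with the others of its class?

Let us begin with the reactant as drawn, `O=[c:6]1[o:3][c:8](-c2cccc(Oc3ccccc3)c2)[n:9][s:1]1`. It holds a five-membered ring of one sulfur, one nitrogen, one oxygen and two carbons. Now read that ring atom by atom. S1 is bonded to C6 and to N9 and has no substituent. C6 sits between S1 and O3 and carries the exocyclic carbonyl oxygen. O3 is the ring oxygen, bonded to C6 and to C8. C8 sits between O3 and N9 and carries the one carbon substituent of the ring, a phenyl ring. That phenyl ring bears a phenoxy group at the meta position, counted from its bond to C8. N9 is bonded to C8 and to S1 and has no substituent. The ring atoms bear no hydrogen.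

The whole step as drawn is `O=[c:6]1[o:3][c:8](-c2cccc(Oc3ccccc3)c2)[n:9][s:1]1>>O=[C:6]=[O:3].c1ccc(Oc2cccc([C:8]#[N+:9][S-:1])c2)cc1`. The step drawn here, read from left to right, is a loss of carbon dioxide from a 1,3,4-oxathiazol-2-one to a nitrile sulfide.

Take the changes one at a time. Two bonds break, C8-O3 and S1-C6. Both are bonds of the ring, so the ring opens in this step. Between them lies C6-O3, which stays in place and rises to a double bond. C6 keeps its exocyclic oxygen as well, and these three atoms leave as `O=C=O`, the carbon dioxide.

The remaining ring atoms are C8, N9 and S1, and they stay joined as a chain in the second product, `[S-:1][N+:9]#[C:8]c1cccc(Oc2ccccc2)c1`. In it C8-N9 rises to a triple bond. The nitrogen-sulfur bond is drawn as a single bond on both sides of the arrow. C8 keeps its aryl group, and the phenoxy group and both phenyl rings stay as they are. The reactant is drawn with no formal charges, whereas the nitrile sulfide is drawn with a formal plus on N9 and a formal minus on S1. One molecule stands on the left of the arrow and two on the right. A path was followed from the saddle point of this step down to both ends.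

How far a bond has come means the share that it has made of its change in Wiberg bond order between the path's two ends; energies are electronic, at B3LYP-D3(BJ)/def2-SVP, in the gas phase, counted from the minimum at the reactant end of the path. This step's barrier is 33.4 kcal/mol and its reaction energy +7.8 kcal/mol. The saddle point has C8-O3 at 2.05 Å (bond order 0.27) and S1-C6 at 2.19 Å (bond order 0.52). On the mean the two breaking bonds have come 62% of their way at the saddle point; the 44 steps of its class computed alike show a median of 62%, eight of ten between 61% and 63%: this step lies at that median. Of these steps the half with a reaction energy of +8.6 kcal/mol or under has its saddle points at a median of 62%, the other half at 62%: within a point of each other: in this class the two halves do not part; this step is of the less uphill half. Three classes, computed alike and ordered by their median reaction energies, each with that median and, behind it, the median of how far the bonds have come at its saddle points: 118 steps of the kind a 1,3-dipolar cycloaddition of a nitrile oxide to an alkyne: -76.2 kcal/mol, 18%; 90 steps of the kind a [3,3]-sigmatropic rearrangement of an allylic imidate to an amide (the Overman type): -19.1 kcal/mol, 45%; this step's own class, 44 steps: +8.6 kcal/mol, 62%. Over the steps of this step's class the bond in C8-O3's place is the further along at the saddle point in 100 of every 100, the one in S1-C6's place in 0; in 0 the two are level or no call can be made; in this step C8-O3 is the further along. In this step's class the bonds have come within one point of the class's median in eight of ten or more of the steps: so much to allow for on a next step of the class. On the same geometries the more reliable ωB97M-V/def2-TZVP gives this step a barrier of 41.1 kcal/mol and a reaction energy of +16.9 kcal/mol. At ωB97M-V/def2-TZVP the median reaction energy for this step's class would be about +18 kcal/mol in place of +8.6 kcal/mol.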